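The question is which bonds change in the step `C[c:6]1[cH:8][c:1](N)[nH][c:7]1C>>C[C:6]1=[CH:8][C@@:1]2(N)N[C@@:7]12C`, and what barrier the calculation gives for it.

One bond has to be made, C1-C7, and none has to be broken outright; three further bonds change their order: C1-C8, C7-C6 and C6-C8. Steps of two public data sets, computed anew, with the same pattern of forming, breaking and order-changing bonds between the same elements make up its class.

The reactant is a neutral pyrrole, and the product is an isomer of it. The five-membered ring consists of C1, C8, C6, C7 and a ring nitrogen that carries a hydrogen. As drawn, the ring has two double bonds, C1-C8 and C7-C6, with C6-C8 as the single bond between them. C1 carries an amino group, C8 a hydrogen, and C6 and C7 a methyl group each. C1 and C7 are the two carbons joined directly to the ring nitrogen, so the new bond links the two neighbours of that nitrogen across the ring. No atom enters or leaves, and no hydrogen shifts. C1-C7 forms. C1-C8 drops to a single bond, C7-C6 drops to a single bond, and C6-C8 rises to a double bond.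

The product is bicyclic: C1-C7 is shared by a three-membered ring of C1, C7 and the nitrogen and a four-membered ring of C1, C8, C6 and C7. C1 now bears the amino group, the nitrogen, C8 and C7, all on single bonds; C7 bears its methyl group, the nitrogen, C6 and C1. The sole double bond of the product is C6-C8, and neither side of the step carries a formal charge.

Geometries from B3LYP-D3(BJ)/def2-SVP; on them electronic energies in the gas phase, barriers from the minimum at the reactant end of the path. -0.7 kcal/mol: by so much this step's barrier moves from M06-2X/def2-TZVP, 92.1 kcal/mol, to ωB97M-V/def2-TZVP, 91.4 kcal/mol. Over 60 steps of the class, computed alike, that change has a median of -1.2 kcal/mol; its middle eight tenths run from -1.9 kcal/mol to -0.7 kcal/mol: this step lies at the upper edge of that span. What to allow for on a next step of this class computed alike: 0.7 kcal/mol around the barrier at M06-2X/def2-TZVP with the class's median added, as in eight of ten or more of these steps. This step's own sum, 90.9 kcal/mol, misses its barrier at ωB97M-V/def2-TZVP by 0.5 kcal/mol: within the allowance; without the median added the miss is 0.7 kcal/mol; this step is one of the 60 steps counted.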